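For the step `Fc1ccc(-c2ccc3[c:8]([C:9](=[O:2])[O-:7])[n:10][o:1][c:5]3c2)cc1>>[O:2]=[C:9]=[O:7].Fc1ccc(-c2ccc([C:8]#[N:10])[c:5]([O-:1])c2)cc1`, which bonds change, in what order, how far has each come at the transition state, and how high is the barrier?

The reactant carries a carboxylate group on a five-membered ring that is fused to a benzene ring, and a fluorophenyl group stands on the benzene ring. C8 bears the carboxylate group, whose carbon C9 holds O2 and the anionic O7. N10 stands next to C8, and O1 links N10 to C5 of the benzene ring. The fluorophenyl group is bonded to none of these atoms. As drawn, from left to right, this step is a Kemp decarboxylation, in which a 1,2-benzisoxazole-3-carboxylate loses carbon dioxide as the N-O bond breaks, drawn as one step.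

Two bonds break, C9-C8 and N10-O1. On the product side, C9 with O2 and O7 forms carbon dioxide, C8 and N10 make up a cyano group, and O1 is the anionic oxygen on the benzene ring.

Charges are IAO charges and bond orders are Wiberg bond orders in the IAO basis, at B3LYP-D3(BJ)/ma-def2-SVP (with p functions on hydrogen). Three questions stand open. Which of the two breaking bonds has come further at the transition state? What happens to the charges on N10 and O1 as the bond between them opens? Where between reactant and product does the transition state lie?

The path starts from C9-C8 measuring 1.53 Å at the reactant end of the path and N10-O1 measuring 1.40 Å. The optimised transition state has C9-C8 at 1.81 Å and N10-O1 at 2.13 Å at the transition state. Of the two breaking bonds, the bond order of N10-O1 at the transition state, 0.35, is smaller than that of C9-C8, 0.50. C9-C8 stands at 46% of its change in bond order at the transition state, and N10-O1 stands at 67% of its change in bond order. Along the path N10-O1 changes before C9-C8, and along the path the bonds change in one stage. This is a central transition state, and on average the two breaking bonds stand at 56% of their change in bond order at the transition state.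

The ring bonds that stay show C8-N10 with a bond order of 2.14 and O1-C5 with a bond order of 1.35. The carbon dioxide unit has O7-C9 with a bond order of 1.66 and O2-C9 with a bond order of 1.66.

On the charges, the calculation places -0.21 e on O1 at the reactant end of the path and -0.52 e on O1 at the transition state. Its neighbour N10 has -0.16 e on N10 at the reactant end of the path and -0.22 e on N10 at the transition state.

The level is ωB97M-V/def2-TZVP//B3LYP-D3(BJ)/ma-def2-SVP (with p functions on hydrogen) in a conductor-like polarizable continuum model of acetonitrile, the energies are given in electronic energy and a barrier is counted from the reactant at its lowest located minimum, unless something else is named; the geometries were optimised in that medium too. How high is the climb? The calculation gives this step a 28.2 kcal/mol barrier in electronic energy above the reactant at its lowest located minimum at ωB97M-V/def2-TZVP//B3LYP-D3(BJ)/ma-def2-SVP (with p functions on hydrogen) in a conductor-like polarizable continuum model of acetonitrile. Where does the step end? The computed step ends with a reaction energy of -22.9 kcal/mol in electronic energy between the separate, relaxed molecules of the two sides at ωB97M-V/def2-TZVP//B3LYP-D3(BJ)/ma-def2-SVP (with p functions on hydrogen) in a conductor-like polarizable continuum model of acetonitrile.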